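Look at what sits on the reacting carbons in `C[C:3](C)=[C:1]=O.CC[C:5](C)=[C:7]=O>>CC[C@@:5]1(C)[C:1](=O)[C:3](C)(C)[C:7]1=O`. The left side holds two ketenes, and each has the same skeleton: an alkyl-bearing carbon, double-bonded to a central carbon, which is double-bonded to oxygen. In one ketene, C3 carries two methyl groups and C1 is the central carbon. In the other, C5 carries one methyl group and one ethyl group and C7 is the central carbon. C1 and C7 bear no hydrogen and no carbon substituent: each is bonded only to its oxygen and to its neighbour, C3 or C5. C3 and C5 bear no hydrogen either. The two molecules differ by one carbon on a side chain: an ethyl group on C5 where C3 has a methyl group.

Now read across to the right side. The product is a four-membered ring whose atoms alternate between carbonyl carbons and carbons with two alkyl groups. Each ketene supplies two neighbouring ring atoms. Walking round the ring as drawn, C5 is joined to C1, C1 to C3, C3 to C7 and C7 back to C5. That walk tells which bonds have to be made and which have to change. C3-C7 forms, linking the dimethyl carbon of one ketene to the central carbon of the other. C1-C5 forms, linking the remaining central carbon to the carbon with the ethyl group. C3-C1 drops to a single bond, and C5-C7 drops to a single bond. The carbon-oxygen double bonds stay in place at C1 and C7, and they become the two ketone groups of the ring. All four changes belong to the same step, with one saddle point between the pair of ketenes and the product.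

Energies are electronic, at B3LYP-D3(BJ)/def2-SVP; the barrier is counted from the complex of the two partners; each number in a solvent rests on single points at the gas-phase geometries and is set against the gas phase; 0.5 kcal/mol or less counts as about the same. The calculation gives this step a barrier of 20.8 kcal/mol in the gas phase. In acetonitrile the conductor-like model lowers the barrier by 6.0 kcal/mol and SMD lowers it by 6.1 kcal/mol. In toluene the conductor-like model lowers the barrier by 3.1 kcal/mol and SMD lowers it by 2.8 kcal/mol. Acetonitrile leaves the barrier 2.9 kcal/mol below where toluene leaves it, both in the conductor-like model. The charges are IAO charges. The labelled atoms are the four carbons C1, C3, C5 and C7 of the two ketenes as drawn: at them C3-C7 forms, C1-C5 forms, C3-C1 drops to a single bond and C5-C7 drops to a single bond. The labelled atoms bear 0.19 e less charge, whatever its sign, at the transition state than at the reactant end of the path. Of every 100 steps computed alike whose labelled atoms bear over 0.10 e less charge, signs aside, at the transition state, acetonitrile in the conductor-like model lowers the barrier in 31, leaves it about the same in 37 and raises it in 32: this step is one of the 31 with the lower barrier; in SMD acetonitrile lowers this step's barrier.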